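`c12-c([c:2]([O-:8])[nH]cc2)cc(n1)CN1C(=O)CN(S(c2cc3ccc(Cl)cc3s2)(=O)=O)CC1.[Br:7][CH2:5]C=C`

On the left of the board we have the substrate, with a formal negative charge on O8, and the allyl bromide: `c12-c([c:2]([O-:8])[nH]cc2)cc(n1)CN1C(=O)CN(S(c2cc3ccc(Cl)cc3s2)(=O)=O)CC1.[Br:7][CH2:5]C=C>>Clc1cc2sc(S(=O)(=O)N3CCN(Cc4cc5[c:2]([nH]ccc-5n4)[O:8][CH2:5]C=C)C(=O)C3)cc2cc1.[Br-:7]`. O8 sits on C2, a ring carbon bonded to a ring nitrogen that carries a hydrogen. C5 is a methylene carbon, with Br7 on one side and a vinyl group on the other. Across the arrow, the new bond O8-C5 forms and C5-Br7 breaks, and Br7 appears as bromide. The change drawn is an SN2 attack on an alkyl halide by an aryloxide.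

Between these two pictures lies one saddle point. How high is it? Does its height depend on the kind of energy we quote? And what happens to it when we change the zero of the count?

For the numbers, the zero is the separate molecules, in gas-phase electronic energy, unless noted. The source of both geometries and energies is a neural network potential named OrbMol v2. In these terms the step has a barrier of 10.0 kcal/mol, in electronic energy, above the separate molecules. The path began from one starting conformer.

Now the kind of energy. The treatment of low modes after Grimme gives each vibration an entropy between that of a harmonic oscillator and that of a free rotor, the softer the vibration the closer to the rotor, while zero-point energy and enthalpy stay harmonic. With that treatment on the board, free energy (Grimme's treatment of low modes, 298 K, 1 atm) instead of electronic energy lifts the barrier counted from the separated molecules by 14.8 kcal/mol. The step then carries a barrier of 24.8 kcal/mol, in free energy, above the separated molecules.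

Now the zero itself. With two partners on the board, do we count from the two molecules apart, or from the pair as one minimum? The electronic barrier is 12.5 kcal/mol higher from the partners' complex than from the isolated molecules. The saddle point then stands at a barrier of 22.5 kcal/mol, in electronic energy, above the complex of the two partners. Counting the same way in free energy, we write down a barrier of 23.0 kcal/mol, in free energy, above the partners' complex. The potential was built to copy ωB97M-V with def2-TZVPD.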